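Which numbers can be quoted as the barrier of the step drawn below, and what does each of them count?

The structures come first. In `Cc1cccc[n:8]1` the labelled atom is the ring nitrogen N8, which carries no hydrogen and has a methyl group on the ring carbon next to it. In `C=CC[CH2:7][Br:6]` the labelled atoms are the methylene carbon C7 and the bromine Br6 bonded to it. The other neighbour of C7 is a further methylene group, and that group leads on to a terminal carbon-carbon double bond.

The step as drawn is `Cc1cccc[n:8]1.C=CC[CH2:7][Br:6]>>C=CC[CH2:7][n+:8]1ccccc1C.[Br-:6]`. N8-C7 forms and C7-Br6 breaks. Both partners on the left are neutral, while on the right N8 bears a positive formal charge and Br6 stands alone as an anion. The double bond and the methyl group appear unchanged on the right.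

The step drawn here, read from left to right, is a Menshutkin-type alkylation of an azine at nitrogen by an alkyl halide.

How high is the saddle point between these two sides? How does that height move from one kind of energy to the next? And where does the step end?

A barrier needs a stated convention before it can be quoted. What follows is electronic energy at ωB97M-V/def2-TZVP on geometries from B3LYP-D3(BJ)/ma-def2-SVP (with p functions on hydrogen) in a conductor-like polarizable continuum model of acetonitrile wherever nothing else is named, with each barrier counted from the complex of the two partners; the geometries were optimised in that medium too.

The calculation places the saddle point at a barrier of 19.4 kcal/mol in electronic energy above the complex of the two partners at ωB97M-V/def2-TZVP//B3LYP-D3(BJ)/ma-def2-SVP (with p functions on hydrogen) in a conductor-like polarizable continuum model of acetonitrile.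

With zero-point energy included, the same saddle point comes to a barrier of 19.3 kcal/mol in electronic energy with zero-point energy above the complex of the two partners at ωB97M-V/def2-TZVP//B3LYP-D3(BJ)/ma-def2-SVP (with p functions on hydrogen) in a conductor-like polarizable continuum model of acetonitrile.

Enthalpy is the next kind of energy. The enthalpy of activation is the difference in enthalpy between the transition state and the starting point, where each enthalpy is the electronic energy with the zero-point and thermal energies and the pressure-volume term included. For this step the value is a barrier of 18.8 kcal/mol in enthalpy above the complex of the two partners at ωB97M-V/def2-TZVP//B3LYP-D3(BJ)/ma-def2-SVP (with p functions on hydrogen) in a conductor-like polarizable continuum model of acetonitrile.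

Passing to free energy with harmonic modes, the calculation has a barrier of 21.2 kcal/mol in free energy (harmonic, 1 atm) above the complex of the two partners at ωB97M-V/def2-TZVP//B3LYP-D3(BJ)/ma-def2-SVP (with p functions on hydrogen) in a conductor-like polarizable continuum model of acetonitrile. The shift can also be stated on the geometry level: going from electronic energy to free energy (harmonic, 1 atm) at B3LYP-D3(BJ)/ma-def2-SVP (with p functions on hydrogen) in a conductor-like polarizable continuum model of acetonitrile raises the barrier, counted from the complex of the two partners, by 1.8 kcal/mol.

The low modes can be handled in another way, and the treatment after Grimme gives a barrier of 20.1 kcal/mol in free energy (low modes after Grimme, 1 atm) above the complex of the two partners at ωB97M-V/def2-TZVP//B3LYP-D3(BJ)/ma-def2-SVP (with p functions on hydrogen) in a conductor-like polarizable continuum model of acetonitrile. On the geometry level, going from electronic energy to free energy (low modes after Grimme, 1 atm) at B3LYP-D3(BJ)/ma-def2-SVP (with p functions on hydrogen) in a conductor-like polarizable continuum model of acetonitrile moves the barrier, counted from the complex of the two partners, by 0.7 kcal/mol, which counts as about the same.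

The standard state is the last setting to change. The harmonic treatment then gives a barrier of 21.2 kcal/mol in free energy (harmonic, 1 M) above the complex of the two partners at ωB97M-V/def2-TZVP//B3LYP-D3(BJ)/ma-def2-SVP (with p functions on hydrogen) in a conductor-like polarizable continuum model of acetonitrile. The treatment after Grimme then gives a barrier of 20.1 kcal/mol in free energy (low modes after Grimme, 1 M) above the complex of the two partners at ωB97M-V/def2-TZVP//B3LYP-D3(BJ)/ma-def2-SVP (with p functions on hydrogen) in a conductor-like polarizable continuum model of acetonitrile.

That leaves the far end of the path, the product side drawn above.

The step has a reaction energy of -21.9 kcal/mol in electronic energy between the minima at the two ends of the path at ωB97M-V/def2-TZVP//B3LYP-D3(BJ)/ma-def2-SVP (with p functions on hydrogen) in a conductor-like polarizable continuum model of acetonitrile.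

The path shows a reaction energy of -25.6 kcal/mol in electronic energy between the minima at the two ends of the path at B3LYP-D3(BJ)/ma-def2-SVP (with p functions on hydrogen) in a conductor-like polarizable continuum model of acetonitrile.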